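What can be trusted before any calculation? Only the drawing, so start there. The reactant is `CO[C:1](=[CH2:5])[O:9][CH2:6][C:8](C1CC1)=[CH2:3]`. C1 carries a methoxy group, holds O9 and is double-bonded to the methylene C5. O9 is joined to the methylene C6, and C6 is joined to C8. C8 carries a cyclopropyl group and a double bond to the methylene C3. The two ends that must meet, C5 and C3, bear no substituent; both groups stand on inner atoms of the chain C5, C1, O9, C6, C8, C3.

What has to change? The product `[CH2:6]=[C:8]([CH2:3][CH2:5][C:1](=[O:9])OC)C1CC1` is an ester that keeps the cyclopropyl group on C8, and the whole change reads `CO[C:1](=[CH2:5])[O:9][CH2:6][C:8](C1CC1)=[CH2:3]>>CO[C:1]([CH2:5][CH2:3][C:8](C1CC1)=[CH2:6])=[O:9]`. C5-C3 forms and O9-C6 breaks. C1-O9 rises to a double bond and C6-C8 rises to a double bond, while C5-C1 drops to a single bond and C8-C3 drops to a single bond.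

Where, then, is the fork? The bonds give none: both rival paths make and break the same bonds, from the same reactant to the same product. They differ by name. At the transition state the reacting atoms form a ring of six atoms, and that ring is a chair on one path and a boat on the other.

The forecaster reasoned that the boat would stack the two pi fragments face to face, with the filled pi systems in close eclipsing contact. The forecaster argued that no ring fusion would force a boat, and that unsubstituted termini would give no reason for one. The forecaster pictured the cyclopropyl group pushed closer to the methoxy-bearing carbon in the boat. The forecaster thought that the ring oxygen would ease the eclipsing penalty somewhat. The forecaster expected that the chair path would have the lower barrier, and it guessed a definite gap between the two.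

What follows is electronic energy at ωB97M-V/def2-TZVP on geometries from B3LYP-D3(BJ)/def2-SVP in the gas phase wherever nothing else is named, with each barrier counted from the reactant at its lowest located minimum. The blind forecast that the chair path would have the lower barrier holds: the barrier in electronic energy above the reactant at its lowest located minimum at ωB97M-V/def2-TZVP//B3LYP-D3(BJ)/def2-SVP in the gas phase on the boat path, 28.0 kcal/mol, is higher than that on the chair path, 25.0 kcal/mol. On the size of the separation, the blind forecast of 3.0 kcal/mol for the gap by which the chair path would lie below the other, both barriers taken in electronic energy above the reactant at its lowest located minimum at ωB97M-V/def2-TZVP//B3LYP-D3(BJ)/def2-SVP in the gas phase, came out exactly right, which counts as a hit.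

How do the two paths then stand against each other? The chair path is favoured over the boat path, of the paths computed, and the barrier in electronic energy above the reactant at its lowest located minimum at ωB97M-V/def2-TZVP//B3LYP-D3(BJ)/def2-SVP in the gas phase of the boat path lies 3.0 kcal/mol above that of the chair path. A sceptic asks next whether the energy method alone carries this. What does the level used for the geometries give for the same two barriers? The barrier in electronic energy above the reactant at its lowest located minimum at B3LYP-D3(BJ)/def2-SVP in the gas phase on the chair path, 20.0 kcal/mol, is lower than that on the boat path, 22.2 kcal/mol. And what of the two sides of the reaction? The reaction energy in electronic energy between the separate, relaxed molecules of the two sides at ωB97M-V/def2-TZVP//B3LYP-D3(BJ)/def2-SVP in the gas phase on the chair path, -37.0 kcal/mol, and that on the boat path, -36.2 kcal/mol, are about the same.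

What do the two transition states look like, and how far has each changing bond come? The bond orders are of Wiberg's kind, in the IAO basis, at B3LYP-D3(BJ)/def2-SVP. The chair path shows 2.47 Å for C5-C3 and 1.86 Å for O9-C6 at the chair transition state. The boat path, for its part, shows 2.54 Å for C5-C3 and 1.87 Å for O9-C6 at the boat transition state. Which of the two bonds has moved further on each path? At the chair transition state, C5-C3 is less advanced than O9-C6, and at the boat transition state, C5-C3 is less advanced than O9-C6. Where do the saddle points stand along the way from reactant to product? The transition state is early in both paths. Which of these quantities tell the paths apart? The two paths are about the same in the O9-C6 distance, the share of its change in bond order that C5-C3 has made and the share of its change in bond order that O9-C6 has made, all at the transition state. Now the forming bond. C5-C3 at the boat transition state, 2.54 Å, is longer than that bond at the chair transition state, 2.47 Å. Does the C5-C3 distance go along with the barrier here?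

In this pair the lower barrier in electronic energy above the reactant at its lowest located minimum at ωB97M-V/def2-TZVP//B3LYP-D3(BJ)/def2-SVP in the gas phase goes with the shorter C5-C3 distance at the transition state.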